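What does the step `O=c1o[cH:8][cH:2][cH:6][cH:9]1.CCOC(=O)/[CH:4]=[CH:1]/C>>CCOC(=O)[C@H:4]1[C@H:8]2OC(=O)[C@H:9]([CH:6]=[CH:2]2)[C@@H:1]1C` make and unmake, bond by bond, in its two molecules? The step drawn here, read from left to right, is a Diels-Alder reaction of a 2-pyrone with an alkene. Two bonds have to be made: C9-C1 and C8-C4. In the pyrone ring, C2-C8 drops to a single bond and C9-C6 drops to a single bond, while C6-C2 rises to a double bond. In the alkene, C1-C4 drops to a single bond. The left side holds two molecules. One is a six-membered unsaturated lactone, a ring of five carbons and one oxygen, with the carbonyl carbon lying between that oxygen and C9, and with C8 bonded directly to the oxygen. C8 and C9 are the two ends of the stretch of ring carbons C8, C2, C6, C9, and each carries one hydrogen. The other molecule is an open-chain ethyl ester with its double bond drawn trans: C4 bears the ester group and one hydrogen, and C1 bears a methyl group and one hydrogen. The right side holds one molecule, which contains every atom of the two on the left. It is a bicyclic lactone with C8 and C9 as bridgeheads, linked by three bridges of two atoms each: the ring oxygen with the carbonyl carbon, C2 with C6, and C4 with C1. This product is drawn with defined stereocentres at C1, C4, C8 and C9. By reaction energy is meant the difference between the separate, relaxed molecules of the two sides; the comparison is of electronic energies in the gas phase; the geometries come from B3LYP-D3(BJ)/def2-SVP and stay the same at both levels. This step's reaction energy reads -23.1 kcal/mol at B3LYP-D3(BJ)/def2-SVP and -28.2 kcal/mol at ωB97M-V/def2-TZVP: a shift of -5.1 kcal/mol. In this class, with 317 steps counted, the same change of level shifts the reaction energy by -5.2 kcal/mol in the median, by -6.4 kcal/mol to -4.2 kcal/mol in eight of ten; this step is among those counted and lies inside that span. As to a further step of the class, its reaction energy at B3LYP-D3(BJ)/def2-SVP less 5.2 kcal/mol stands for the one at ωB97M-V/def2-TZVP, allowing 1.2 kcal/mol (how far that span reaches from its median); such a margin covers the move from one level to the other and says nothing of the error left at the second. On this step: -23.1 kcal/mol less 5.2 kcal/mol gives -28.3 kcal/mol, where ωB97M-V/def2-TZVP gives -28.2 kcal/mol, 0.1 kcal/mol away, inside the margin.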